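Start with what sits at the reacting atoms in `COC(=O)c1ccc([N:1]([SiH3:9])[C:8](C)=[O:6])cc1>>COC(=O)c1ccc(/[N:1]=[C:8](\C)[O:6][SiH3:9])cc1`. N1 carries three groups: the silyl group through Si9, the acetyl group through C8, and a benzene ring. As drawn, from left to right, this step is a 1,3-shift of a silyl group from nitrogen to oxygen.

So the reactant is an amide with silicon on its nitrogen. C8 bears a methyl group, is singly bonded to N1 and double-bonded to O6. O6 is terminal, with C8 as its one neighbour. Si9 bears three hydrogens, and N1 is its one other neighbour. Si9 and O6 are not bonded in the reactant; they are linked through N1 and C8. The benzene ring has a methyl ester group para to the nitrogen. Every bond of the ring, the ester group and the methyl group on C8 stands the same on both sides of the arrow. Neither side carries a formal charge.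

Four bonds change, all among N1, C8, O6 and Si9. Si9-O6 forms. Si9-N1 breaks. N1-C8 rises to a double bond. C8-O6 drops to a single bond.

The product, `COC(=O)c1ccc(/[N:1]=[C:8](\C)[O:6][SiH3:9])cc1`, is a silyl imidate. N1 now has two neighbours, the benzene ring and C8. O6 now bridges C8 and Si9, and the silyl group keeps its three hydrogens. C8 still bears its methyl group.

Electronic energies in the gas phase, barriers from the reactant at its lowest located minimum; both levels on geometries from B3LYP-D3(BJ)/def2-SVP. -0.5 kcal/mol: by so much this step's barrier moves from B3LYP-D3(BJ)/def2-SVP, 11.7 kcal/mol, to B3LYP-D3(BJ)/def2-TZVP, 11.2 kcal/mol. Its class, 77 steps computed alike, has a median of -0.5 kcal/mol for that change, with eight of ten from -0.9 kcal/mol to -0.1 kcal/mol: this step lies inside that span. Add the class's median to a barrier at B3LYP-D3(BJ)/def2-SVP: in eight of ten or more of these steps the sum lay within 0.4 kcal/mol of the barrier at B3LYP-D3(BJ)/def2-TZVP; on a next step of the class allow for as much. For this step the sum is 11.2 kcal/mol and the barrier at B3LYP-D3(BJ)/def2-TZVP 11.2 kcal/mol: 0.0 kcal/mol apart, within the allowance.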